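The step is drawn as `Cn1c(=O)n(C)c2[nH]c(nc2c1=O)-c1c(C)[c:4]c(cc1C)OC[CH:1]=[CH2:5]>>C1Oc2[c:4]([C@@H:1]1[CH2:5])c(C)c(-c1nc3c(n(C)c(=O)n(C)c3=O)[nH]1)c(C)c2`. On the left, C4 is the radical carbon of a benzene ring and carries no hydrogen. One ring neighbour of C4 bears a methyl group. The other ring neighbour bears the oxygen of an allyloxy group, whose chain runs through a methylene group to C1, and C1 is double-bonded to the terminal carbon C5. Elsewhere on the ring stand a second methyl group and a fused bicyclic substituent with two carbonyl groups. In kind, the step is a closure of a five-membered ring by an aryl radical at an allyl group. One bond forms, C1-C4, while C5-C1 drops to a single bond and the radical centre is drawn on C5. How far apart do C1 and C4 stand at the transition state, and how long is C5-C1 there? What is the barrier, and where does the energy of the step finish? The allyl group of the reactant has C5-C1 at 1.32 Å at the reactant end. The calculation then places C1-C4 measuring 2.31 Å in the transition structure, alongside C5-C1 measuring 1.34 Å at the transition state. The closed structure has C1-C4 of length 1.52 Å at the path's product end and C5-C1 measuring 1.48 Å in the path's last minimum. OrbMol v2 (a neural network potential) gave both energies and geometries. For the energies, the zero is the minimum on the reactant side, in gas-phase electronic energy. The climb comes out as a 2.5 kcal/mol barrier. The ring closure comes with a reaction energy of -33.8 kcal/mol, from one end of the path to the other. The barrier belongs to one initial conformer. The potential aims to copy ωB97M-V/def2-TZVPD.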